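`[Cl:8][C:7][Cl:5].FC(F)(F)C[C:1]#[CH:4]`

What happens when dichlorocarbene meets an alkyne with a trifluoromethyl group on its short chain, and how high is the barrier?

Start with what sits on the reacting atoms. The carbene carbon C7 carries two chlorines, Cl5 and Cl8, and nothing else, so it has two bonds as drawn. The alkyne has its triple bond between C1 and C4. C4 is the terminal carbon and bears one hydrogen. C1 bears a methylene group, and that methylene carries the trifluoromethyl group, so the three fluorines stand on a carbon two bonds away from C1. The two alkyne carbons are therefore different as drawn: one bears hydrogen, the other the side chain.

Now write the reaction out: `[Cl:8][C:7][Cl:5].FC(F)(F)C[C:1]#[CH:4]>>FC(F)(F)C[C:1]1=[CH:4][C@:7]1([Cl:8])[Cl:5]`.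

Read the two sides against each other, atom by atom. On the right, C7 has four bonds: the two to chlorine and two new ones, to C4 and to C1. So C7-C4 forms and C7-C1 forms, in the same step, and these are the only two bonds that form. Nothing breaks as drawn: both chlorines stay on C7, the hydrogen stays on C4 and the methylene stays on C1. C1-C4 is triple on the left and double on the right. Count the bonds to check this. C1 now has the double bond to C4 and single bonds to C7 and to the methylene, which makes four. C4 has the double bond to C1 and single bonds to C7 and to its hydrogen, which also makes four. C1, C4 and C7 thus close a three-membered ring with one double bond, a cyclopropene, with both chlorines on its saturated carbon. One carbene and one alkyne give one product, and no atom is lost. The trifluoromethyl group keeps all its bonds.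

Energies are electronic, at B3LYP-D3(BJ)/def2-SVP; the barrier is counted from the complex of the two partners; each number in a solvent rests on single points at the gas-phase geometries and is set against the gas phase; 0.5 kcal/mol or less counts as about the same. The calculation gives this addition a barrier of 4.2 kcal/mol in the gas phase. For acetonitrile, the conductor-like model raises the barrier by 0.3 kcal/mol; SMD lowers it by 0.5 kcal/mol: both count as about the same as in the gas phase. For toluene, the conductor-like model raises the barrier by 0.1 kcal/mol; SMD lowers it by 0.6 kcal/mol: the first counts as about the same as in the gas phase. Acetonitrile and toluene leave the barrier about where the other does, 0.2 kcal/mol apart, both in the conductor-like model. By charge is meant the IAO charge. The labelled atoms are C7 with its chlorines Cl5 and Cl8 and the two alkyne carbons C1 and C4, and at them C7-C4 and C7-C1 form and C1-C4 goes from triple as drawn to double as drawn. Signs aside, the labelled atoms bear 0.15 e less charge at the transition state than at the reactant end of the path. Of every 100 steps computed alike whose labelled atoms bear over 0.10 e less charge, signs aside, at the transition state, acetonitrile in the conductor-like model lowers the barrier in 31, leaves it about the same in 36 and raises it in 33: this step is one of the 36 with about the same barrier; in SMD acetonitrile leaves this step's barrier about the same.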